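In `COC(=O)[C@:9]12[C@@H](c3nccs3)C[C@H:8]([CH:3]=[CH:7]1)[O:1][C:2]2=O>>COC(=O)[C:9]1=[CH:7][CH:3]=[CH:8]C[C@@H]1c1nccs1.O=[C:2]=[O:1]`, what is each molecule, and which bonds between the labelled atoms are new or gone on the right-hand side?

In the reactant `COC(=O)[C@@:9]12[CH:7]=[CH:3][C@@H:8](C[C@@H]1c1nccs1)[O:1][C:2]2=O`, C9 is a quaternary ring carbon: it carries a methyl ester group and is bonded to the lactone carbonyl carbon C2, to the alkene carbon C7 and to a ring carbon that bears a thiazole ring. That thiazole ring is joined through the carbon between its nitrogen and its sulfur. C8 carries one hydrogen and is bonded to the lactone oxygen O1, to the alkene carbon C3 and to a methylene carbon.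

As drawn, from left to right, this step is a retro-Diels-Alder loss of carbon dioxide from the bicyclic adduct of a 2-pyrone and an alkene.

The carbocycle of the reactant has six ring atoms. A two-atom bridge, O1 and C2, spans C8 and C9, and C2 also carries a carbonyl oxygen. Two molecules stand on the product side. The first, `COC(=O)[C:9]1=[CH:7][CH:3]=[CH:8]C[C@@H]1c1nccs1`, is a cyclohexadiene that carries the methyl ester group and the thiazole ring on neighbouring ring carbons. The second, `O=[C:2]=[O:1]`, is carbon dioxide, built from C2, O1 and the carbonyl oxygen of the bridge. Two bonds break: C9-C2 and C8-O1. No two atoms that stand apart on the left are bonded on the right. C9-C7 rises to a double bond, and C3-C8 rises to a double bond. C7-C3 drops to a single bond. O1-C2 rises to a double bond. The ester group stands on a doubly bonded carbon, C9, on the product side.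

Throughout this class one molecule becomes two; the two reaction energies told here are taken between the separate, relaxed molecules of the two sides, as the product side's energy less the reactant side's; the geometries, the harmonic frequencies and the energies all come from one level, B3LYP-D3(BJ)/def2-SVP in the gas phase. This step's reaction energy: -11.3 kcal/mol in electronic energy, -14.4 kcal/mol with zero-point energy; the correction is -3.1 kcal/mol. Every vibration keeps some energy even at absolute zero, its zero-point energy; one molecule ends as two, so some vibrations have turned into free motion, and the product side holds less zero-point energy. For the 8,144 computed steps of whatever class in which one molecule becomes two, the largest with 24 non-hydrogen atoms, -3.8 kcal/mol is the median correction, and from -5.0 kcal/mol to -2.4 kcal/mol lie four in five; for any such step of a class not counted here: take 3.8 kcal/mol off its electronic reaction energy; margin 1.4 kcal/mol. Counting this class alone, 384 steps give a median correction of -3.6 kcal/mol, four in five between -3.8 kcal/mol and -3.1 kcal/mol; this step lies at the upper end of that range. The class's rule gives a further step's reaction energy with zero-point energy as its electronic reaction energy less 3.6 kcal/mol, give or take 0.5 kcal/mol, as far as that range reaches from the median; the two margins come from how far the corrections scatter; the error of the level itself is in neither. For this step the count of molecules alone leads to -15.1 kcal/mol, the calculation to -14.4 kcal/mol: a gap of 0.7 kcal/mol, inside the count's margin of 1.4 kcal/mol. The class's rule yields -11.3 kcal/mol less 3.6 kcal/mol, that is -14.9 kcal/mol, and leaves 0.5 kcal/mol to the computed -14.4 kcal/mol: inside the class's margin of 0.5 kcal/mol; here the class's rule comes nearer.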